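The reactant `CC(C)OC[CH2:7][C:8](=O)[CH:9]=[N+:1]=[N-:2]` has a carbonyl carbon, C8, which carries the carbonyl oxygen and two carbon neighbours. On one side stands C7, a methylene carbon in a chain of two methylene groups that ends at an ether oxygen, and that oxygen bears an isopropyl group. On the other side stands C9, which bears one hydrogen and the diazo group. In that group C9 is double bonded to N1 and N1 to N2, with a formal positive charge on N1 and a formal negative charge on N2. The reaction as drawn is `CC(C)OC[CH2:7][C:8](=O)[CH:9]=[N+:1]=[N-:2]>>CC(C)OC[CH2:7][CH:9]=[C:8]=O.[N:1]#[N:2]`. The step drawn here, read from left to right, is a Wolff rearrangement. Reading the two sides against each other gives the list of changes. C7-C9 forms, C7-C8 breaks and C9-N1 breaks, so two bonds break and one forms. C8-C9 rises to a double bond. The organic product `CC(C)OC[CH2:7][CH:9]=[C:8]=O` has C7 attached to C9, and C8 stands at the end of the chain, double bonded both to C9 and to its oxygen. The two nitrogen atoms leave as `N#N`, joined by a triple bond. The hydrogen on C9 stays on C9, the two hydrogens on C7 stay on C7, and the isopropyl ether end of the chain takes part in none of these changes.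

Three things stay open. Where on the path does the transition state lie, and how high does it stand? Does the loss of C9-N1 run together with the change of partner at C7, or one after the other? And is there an intermediate on the way, or a single saddle point? Unless something else is named, an energy here is an electronic energy at B3LYP-D3(BJ)/def2-SVP in the gas phase, and a barrier is counted from the minimum at the reactant end of the path. By bond order is meant the Wiberg bond order in the IAO basis, by charge the IAO charge.

Three contacts are worth watching at each point of the path: the new link between C7 and C9, the old link between C7 and C8, and the link from C9 to N1. In the calculation, at 24% of the stretch of the path in which the bonds change the electronic energy at B3LYP-D3(BJ)/def2-SVP in the gas phase is 40.8 kcal/mol above the minimum at the reactant end of the path, with C7-C9 at 2.37 Å (bond order 0.07), C7-C8 at 1.56 Å (0.89), C9-N1 at 1.93 Å (0.49). Next comes the top of the climb, the saddle point between the two ends of the path. The transition state comes at 39% of the stretch of the path in which the bonds change, and judged by how far the bond changes have come, the transition state is early. Its height is the barrier of the step. The path has a barrier in electronic energy above the minimum at the reactant end of the path at B3LYP-D3(BJ)/def2-SVP in the gas phase that comes to 43.2 kcal/mol, and beside it stands a barrier in electronic energy above the minimum at the reactant end of the path at ωB97M-V/def2-TZVP//B3LYP-D3(BJ)/def2-SVP in the gas phase that comes to 32.9 kcal/mol.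

Now the sequence of the bonds at C9 and C7. Along the path C7-C9 lags behind C9-N1, and along the path C7-C8 lags behind C9-N1. For the bond to nitrogen, C9-N1 reaches half of its change at 17% of the stretch of the path in which the bonds change. The remaining question concerns intermediates. The path has a single stage.

Attention now moves to C7 and its two carbon neighbours, where the new link to C9 stands against the old link to C8. At 74% of the stretch of the path in which the bonds change the electronic energy at B3LYP-D3(BJ)/def2-SVP in the gas phase is 26.7 kcal/mol above the minimum at the reactant end of the path, with C7-C9 at 1.86 Å (bond order 0.64), C7-C8 at 1.91 Å (0.30), C9-N1 at 2.69 Å (0.01). The point at 74% of that stretch is not the path's end: its energy stands 49.8 kcal/mol above the minimum at the product end of the path. The step has a reaction energy of -23.1 kcal/mol in electronic energy between the minima at the two ends of the path at B3LYP-D3(BJ)/def2-SVP in the gas phase. B3LYP-D3(BJ)/def2-SVP puts this step's reaction energy too high: on the same geometries ωB97M-V/def2-TZVP gives -33.4 kcal/mol.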